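I look at the drawing before anything else: `c1ccc([C:4]#[N+:6][S-:8])cc1.COC(=O)OC[C:2]#[CH:3]>>COC(=O)OC[c:2]1[c:4](-c2ccccc2)[n:6][s:8][cH:3]1`. All ten members share the partner `[S-:8][N+:6]#[C:4]c1ccccc1`. C4 carries a phenyl ring. N6 stands between C4 and S8, with the plus charge on N6 and the minus charge on S8. The other partner is a terminal alkyne. C3 carries one hydrogen. C2 carries a methylene, and the group that varies hangs on that methylene. I commit to that reading: the change sits one atom away from C2. Two bonds form, C4-C2 and S8-C3. The product `COC(=O)OCc1csnc1-c1ccccc1` holds a new five-membered ring with one nitrogen and one sulfur in it.

Now I sort the ten by the atom that stands on that methylene. The methoxycarbonyloxy and trifluoromethoxy members put an oxygen there. The methoxymethyl, acetoxymethyl and (methoxycarbonyl)methyl members put a second methylene there. The 2-pyridyl, 3-pyridyl and 3-furyl members put a carbon of an unsaturated ring there. The ethoxycarbonyl member puts a carbonyl carbon there. The 1,3-dioxolan-2-yl member puts a carbon with two oxygens on it. Two questions stay open. How high is the climb for each member? Which other quantity changes along with it?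

I fix the convention now. The setting, unless another is named: electronic energy, ωB97M-V/def2-TZVP//B3LYP-D3(BJ)/def2-SVP, the gas phase, with a barrier measured from the separated molecules.

I go through the members in pairs. The opening pair sets an oxygen against a second methylene: the barrier in electronic energy above the separated molecules at ωB97M-V/def2-TZVP//B3LYP-D3(BJ)/def2-SVP in the gas phase for the methoxymethyl member, 12.6 kcal/mol, is higher than that for the methoxycarbonyloxy member, 9.9 kcal/mol. Next I move the nitrogen around the ring: the barrier in electronic energy above the separated molecules at ωB97M-V/def2-TZVP//B3LYP-D3(BJ)/def2-SVP in the gas phase for the 2-pyridyl member, 9.4 kcal/mol, and that for the 3-pyridyl member, 8.6 kcal/mol, are about the same. The third pair sets a ring beside an open chain: the barrier in electronic energy above the separated molecules at ωB97M-V/def2-TZVP//B3LYP-D3(BJ)/def2-SVP in the gas phase for the acetoxymethyl member, 11.8 kcal/mol, is higher than that for the 3-furyl member, 9.9 kcal/mol. The fourth pair has oxygens in both groups: the barrier in electronic energy above the separated molecules at ωB97M-V/def2-TZVP//B3LYP-D3(BJ)/def2-SVP in the gas phase for the 1,3-dioxolan-2-yl member, 11.1 kcal/mol, and that for the (methoxycarbonyl)methyl member, 11.5 kcal/mol, are about the same. The remaining pair sets an oxygen against a carbonyl carbon: the barrier in electronic energy above the separated molecules at ωB97M-V/def2-TZVP//B3LYP-D3(BJ)/def2-SVP in the gas phase for the trifluoromethoxy member, 9.7 kcal/mol, and that for the ethoxycarbonyl member, 10.1 kcal/mol, are about the same. Over all ten, the calculation gives a range of 4.0 kcal/mol between the lowest and the highest value of the barrier in electronic energy above the separated molecules at ωB97M-V/def2-TZVP//B3LYP-D3(BJ)/def2-SVP in the gas phase in the series.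

Now the reaction energies, taken from four of the groups. For the drawn reaction I have a reaction energy of -89.5 kcal/mol in electronic energy between the separate, relaxed molecules of the two sides at ωB97M-V/def2-TZVP//B3LYP-D3(BJ)/def2-SVP in the gas phase for the methoxycarbonyloxy member. The second methylene group stands at a reaction energy of -84.5 kcal/mol in electronic energy between the separate, relaxed molecules of the two sides at ωB97M-V/def2-TZVP//B3LYP-D3(BJ)/def2-SVP in the gas phase for the methoxymethyl member. A ring on the methylene gives a reaction energy of -85.6 kcal/mol in electronic energy between the separate, relaxed molecules of the two sides at ωB97M-V/def2-TZVP//B3LYP-D3(BJ)/def2-SVP in the gas phase for the 3-pyridyl member. The carbonyl carbon gives a reaction energy of -87.8 kcal/mol in electronic energy between the separate, relaxed molecules of the two sides at ωB97M-V/def2-TZVP//B3LYP-D3(BJ)/def2-SVP in the gas phase for the ethoxycarbonyl member. Does the reaction energy go along with the barrier here?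

Among the ten members, in thirteen of the nineteen pairs that differ in both, the lower barrier in electronic energy above the separated molecules at ωB97M-V/def2-TZVP//B3LYP-D3(BJ)/def2-SVP in the gas phase goes with the lower reaction energy between the separate, relaxed molecules of the two sides, in the other six with the higher: the two do not go one way together; in ten further pairs the barrier differs though the reaction energy does not.

I turn to the saddle point itself. Bond orders are Wiberg bond orders in the IAO basis, at B3LYP-D3(BJ)/def2-SVP. Where on the path does it sit? The transition state is early in all ten members. How far have the two forming bonds come? The two forming bonds have made 19% of their change in bond order on average at the transition state of the trifluoromethoxy member. I compare a ring member: the two forming bonds have made 21% of their change in bond order on average at the transition state of the 3-pyridyl member.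

Next I ask about distances. The optimised structure of the trifluoromethoxy member has 2.37 Å for C4-C2 and 2.63 Å for S8-C3 at the transition state of the trifluoromethoxy member. For the methoxymethyl member I read 2.34 Å for C4-C2 and 2.65 Å for S8-C3 at the transition state of the methoxymethyl member.

How evenly do the two bonds change? I read a synchronicity of 0.89 at the transition state of the trifluoromethoxy member, and beside it a synchronicity of 0.95 at the transition state of the methoxymethyl member. Does one bond run ahead of the other in the trifluoromethoxy member? At the transition state of the trifluoromethoxy member, S8-C3 and C4-C2 are about equally far along.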